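How high is the barrier for this little ring to fall apart, and is there just one number for it?

Let us begin with the drawing, the reactant `O=[C:4]1[CH2:8]/[C:5](=C/OC(F)(F)F)[O:6]1`. The lactone ring is four-membered. C4 bears the ring carbonyl oxygen and is bonded to O6 and to the methylene carbon C8. C5 is bonded to O6 and C8, and it bears an exocyclic double bond to a carbon that holds the trifluoromethoxy group. The step as drawn is `O=[C:4]1[CH2:8]/[C:5](=C/OC(F)(F)F)[O:6]1>>O=[C:4]=[CH2:8].FC(F)(F)OC=[C:5]=[O:6]`.

The step drawn here, read from left to right, is a [2+2] cycloreversion of a 4-alkylidene beta-lactone to two ketenes.

C8-C5 breaks and C4-O6 breaks. C8-C4 rises to a double bond, and O6-C5 rises to a double bond. That leaves the two ketenes `C=C=O` and `O=C=COC(F)(F)F`.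

What could one say from the structures alone? The forecaster reasoned that the ring trades two sigma bonds for two weaker pi bonds inside the cumulenes, so the products should lie uphill. The forecaster argued that the three fluorines drain the lone pairs of the trifluoromethoxy oxygen, and that this group should do little to help the new ketene. The forecaster expected the climb to the products to be a bit greater than for a plain dimer cleavage. The forecaster assumed that the barrier would sit where barriers for breaking such dimers back into ketenes sit, and that the electron-poor substituent should not lower it much.

Now we need one convention: unless something else is named, an energy here is an electronic energy at ωB97M-V/def2-TZVP on geometries from B3LYP-D3(BJ)/def2-SVP in the gas phase, and a barrier is counted from the reactant at its lowest located minimum. On that footing the calculation gives a barrier of 46.8 kcal/mol in electronic energy above the reactant at its lowest located minimum at ωB97M-V/def2-TZVP//B3LYP-D3(BJ)/def2-SVP in the gas phase. The blind forecast of 47.0 kcal/mol for the barrier in electronic energy above the reactant at its lowest located minimum at ωB97M-V/def2-TZVP//B3LYP-D3(BJ)/def2-SVP in the gas phase was 0.2 kcal/mol too high, which counts as a hit.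

So that is one number. Let us walk along the kinds of energy, beginning with a barrier of 44.0 kcal/mol in electronic energy with zero-point energy above the reactant at its lowest located minimum at ωB97M-V/def2-TZVP//B3LYP-D3(BJ)/def2-SVP in the gas phase. Then comes a barrier of 44.3 kcal/mol in enthalpy above the reactant at its lowest located minimum at ωB97M-V/def2-TZVP//B3LYP-D3(BJ)/def2-SVP in the gas phase.

The next kind is the one that governs the rate of the step: the gap between the saddle point and the reactant, with the thermal terms of both counted in.

For this saddle point, the harmonic treatment gives a barrier of 43.5 kcal/mol in free energy (harmonic, 1 atm) above the reactant at its lowest located minimum at ωB97M-V/def2-TZVP//B3LYP-D3(BJ)/def2-SVP in the gas phase. Treating the low modes after Grimme gives a barrier of 43.7 kcal/mol in free energy (low modes after Grimme, 1 atm) above the reactant at its lowest located minimum at ωB97M-V/def2-TZVP//B3LYP-D3(BJ)/def2-SVP in the gas phase. Changing the standard state leaves us with a barrier of 43.5 kcal/mol in free energy (harmonic, 1 M) above the reactant at its lowest located minimum at ωB97M-V/def2-TZVP//B3LYP-D3(BJ)/def2-SVP in the gas phase, and with a barrier of 43.7 kcal/mol in free energy (low modes after Grimme, 1 M) above the reactant at its lowest located minimum at ωB97M-V/def2-TZVP//B3LYP-D3(BJ)/def2-SVP in the gas phase.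

Next, let us swap the method and leave the geometries alone. Keeping the structures of the saddle point and of the minima on both sides as B3LYP-D3(BJ)/def2-SVP gave them, the barrier in electronic energy above the reactant at its lowest located minimum in the gas phase is 46.5 kcal/mol at B3LYP-D3(BJ)/def2-SVP, 46.9 kcal/mol at B3LYP-D3(BJ)/6-31G(d), 45.5 kcal/mol at M06-2X/6-311+G(d,p) and 46.8 kcal/mol at ωB97M-V/def2-TZVP. Set against the level of the geometry, in electronic energy in the gas phase, the change from B3LYP-D3(BJ)/def2-SVP to B3LYP-D3(BJ)/6-31G(d)//B3LYP-D3(BJ)/def2-SVP moves the barrier, counted from the reactant at its lowest located minimum, by 0.4 kcal/mol, which counts as about the same. Likewise, in electronic energy in the gas phase, the change from B3LYP-D3(BJ)/def2-SVP to M06-2X/6-311+G(d,p)//B3LYP-D3(BJ)/def2-SVP moves the barrier, counted from the reactant at its lowest located minimum, by 1.0 kcal/mol, which counts as about the same.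

The continuum models come last. Going from the gas phase to a conductor-like polarizable continuum model of toluene at B3LYP-D3(BJ)/def2-SVP, in electronic energy, lowers the barrier, counted from the reactant at its lowest located minimum, by 4.0 kcal/mol, and going from the gas phase to the SMD (solvation model based on density) continuum model of toluene at B3LYP-D3(BJ)/def2-SVP, in electronic energy, lowers the barrier, counted from the reactant at its lowest located minimum, by 3.0 kcal/mol. The other medium is treated the same way: going from the gas phase to a conductor-like polarizable continuum model of acetonitrile at B3LYP-D3(BJ)/def2-SVP, in electronic energy, lowers the barrier, counted from the reactant at its lowest located minimum, by 7.6 kcal/mol, and going from the gas phase to the SMD (solvation model based on density) continuum model of acetonitrile at B3LYP-D3(BJ)/def2-SVP, in electronic energy, lowers the barrier, counted from the reactant at its lowest located minimum, by 7.1 kcal/mol.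

Where does the step lead? The path ends with a 32.1 kcal/mol reaction energy in electronic energy between the minima at the two ends of the path at ωB97M-V/def2-TZVP//B3LYP-D3(BJ)/def2-SVP in the gas phase. The geometry's own level gives a 31.5 kcal/mol reaction energy in electronic energy between the minima at the two ends of the path at B3LYP-D3(BJ)/def2-SVP in the gas phase. The two ketenes apart have a 34.5 kcal/mol reaction energy in electronic energy between the separate, relaxed molecules of the two sides at ωB97M-V/def2-TZVP//B3LYP-D3(BJ)/def2-SVP in the gas phase. The blind forecast of 24.0 kcal/mol for the reaction energy in electronic energy between the separate, relaxed molecules of the two sides at ωB97M-V/def2-TZVP//B3LYP-D3(BJ)/def2-SVP in the gas phase was 10.5 kcal/mol too low.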